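Here are the partners and the product as drawn: `c1coc(/[CH:9]=[CH:7]/[CH:3]=[CH2:1])c1.c1coc([CH:2]=[O:5])n1>>c1coc([C@@H:9]2[CH:7]=[CH:3][CH2:1][C@@H:2](c3ncco3)[O:5]2)c1`. C1 and C9 are the two ends of the diene. C1 is a plain methylene end, and C9 carries the furan ring. The aldehyde brings C2, which carries the oxazole ring at the carbon between that ring's oxygen and nitrogen, and O5, the carbonyl oxygen. As drawn, from left to right, this step is a hetero-Diels-Alder reaction of a diene with a heterodienophile.

Two new bonds close the ring: C1-C2 forms and C9-O5 forms. The product ring has six members: C1, C3, C7, C9, O5 and C2. C3-C7 rises to a double bond. C1-C3 drops to a single bond, C7-C9 drops to a single bond, and C2-O5 drops to a single bond.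

The drawing stops there. How high is the pass between these partners and this ring, and how much does that number depend on the level used? How much energy comes out between the two sides? The saddle point and the minima on both sides were optimised at B3LYP-D3(BJ)/def2-SVP. The two other levels, B3LYP/6-31G(d) and M06-2X/6-311+G(d,p), are single points on those same geometries. Here the level is B3LYP-D3(BJ)/def2-SVP in the gas phase, energies are told in electronic energy and a barrier is measured from the separated molecules, save where something else is named.

Start with what each change of level does. In electronic energy in the gas phase, the change from B3LYP-D3(BJ)/def2-SVP to B3LYP/6-31G(d)//B3LYP-D3(BJ)/def2-SVP raises the barrier, counted from the separated molecules, by 7.9 kcal/mol. For the second single point, in electronic energy in the gas phase, the change from B3LYP-D3(BJ)/def2-SVP to M06-2X/6-311+G(d,p)//B3LYP-D3(BJ)/def2-SVP raises the barrier, counted from the separated molecules, by 3.5 kcal/mol.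

With those shifts in hand, I turn to the barriers themselves. With the saddle point and the minima on both sides kept as optimised at B3LYP-D3(BJ)/def2-SVP, the barrier in electronic energy above the separated molecules in the gas phase comes to 18.4 kcal/mol at B3LYP-D3(BJ)/def2-SVP, 26.3 kcal/mol at B3LYP/6-31G(d) and 21.9 kcal/mol at M06-2X/6-311+G(d,p).

Now the two ends of the step, the partners and the ring. Between them the calculation gives a -19.0 kcal/mol reaction energy at B3LYP-D3(BJ)/def2-SVP in the gas phase, in electronic energy, between the separate, relaxed molecules of the two sides. The first single point comes to a -11.3 kcal/mol reaction energy at B3LYP/6-31G(d)//B3LYP-D3(BJ)/def2-SVP in the gas phase, in electronic energy, between the separate, relaxed molecules of the two sides. The second single point comes to a -24.5 kcal/mol reaction energy at M06-2X/6-311+G(d,p)//B3LYP-D3(BJ)/def2-SVP in the gas phase, in electronic energy, between the separate, relaxed molecules of the two sides.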